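The structures come first: `COc1cccc(-c2cc(C)[n:3][c:9]([N:7]=[N+:8]=[N-:4])c2)c1>>COc1cccc(-c2cc(C)[n:3]3[c:9](c2)[n:7][n:8][n:4]3)c1`. The forecaster thought at once of the ring nitrogen N3 closing onto the terminal azide nitrogen N4. The step drawn here, read from left to right, is an azide-tetrazole ring closure.

The drawing fixes the atoms. C9 is a carbon of the pyridine ring and carries the azide chain, which runs N7, N8, N4. N3 is the ring nitrogen beside C9, and the carbon on the other side of N3 bears a methyl group. A methoxyphenyl group stands on the same ring. A new N3-N4 bond closes a five-membered ring of N3, C9, N7, N8 and N4.

What would such a closure cost? The forecaster reasoned that the cost would lie in bending the azide and in disturbing the lone pair of N3. It expected the new five-membered ring to pay back part of that cost. The forecaster argued that the methyl group and the methoxyphenyl group should push electron density into the pyridine ring, and that N3 should therefore be a stronger donor. It concluded that the barrier should sit a little below that of the bare parent. And the saddle point itself? The forecaster pictured the azide already bent there. It expected N3 and N4 to be approaching each other with their bond still incomplete. The forecaster guessed a definite length for N3-N4 at that point, and it expected the bond to stand roughly midway between reactant and product. The forecaster concluded that the transition state would be central.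

A sceptic now wants three answers: the height of the climb, the length of the new bond at the saddle point, and the place of that saddle point on the path.

Before any height means anything, its terms must be fixed. Energies are given in electronic energy with zero-point energy at ωB97M-V/def2-TZVP//B3LYP-D3(BJ)/def2-SVP in the gas phase and a barrier is counted from the reactant at its lowest located minimum, unless something else is named. The calculation arrives at a 19.0 kcal/mol barrier at ωB97M-V/def2-TZVP//B3LYP-D3(BJ)/def2-SVP in the gas phase, in electronic energy with zero-point energy, above the reactant at its lowest located minimum. The blind forecast of 24.0 kcal/mol for the barrier in electronic energy with zero-point energy above the reactant at its lowest located minimum at ωB97M-V/def2-TZVP//B3LYP-D3(BJ)/def2-SVP in the gas phase proved 5.0 kcal/mol too high.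

Is the closure paid for at the other end? The step carries a reaction energy of -4.6 kcal/mol at ωB97M-V/def2-TZVP//B3LYP-D3(BJ)/def2-SVP in the gas phase, in electronic energy with zero-point energy, between the reactant and the product, each at its lowest located minimum. Does anything rest between the two ends? The path runs in one stage. The saddle point carries a single imaginary frequency of 263i cm-1.

Now the distance. The ring bond of the product comes to N3-N4 at 1.35 Å at the product end of the path, and the optimised saddle point has N3-N4 at 2.01 Å at the transition state. The forecast of 2.05 Å for N3-N4 proved 0.04 Å too long, which counts as a hit.

A distance alone leaves open how much bond is there, and what has happened to the atoms. The bond orders are of Wiberg's kind, in the IAO basis and the charges are IAO charges, at B3LYP-D3(BJ)/def2-SVP. What do the two reacting atoms carry? The reactant end has N3 with a charge of -0.34 e at the reactant end of the path and N4 with a charge of -0.14 e. The transition state has N3 with a charge of -0.20 e at the transition state and N4 with a charge of -0.08 e.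

What of the bonds themselves? The calculation shows a bond order of 0.43 for N3-N4, a bond order of 1.16 for C9-N7 and a bond order of 2.10 for N8-N4. That leaves the third question, the place of the saddle point on the path. N3-N4 stands at 35% of its change in bond order. The blind forecast that the transition state would be central does not hold: the saddle point is early.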